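In the reaction `CC(=O)[N-:2]/[N+:3](C)=[N:9]/C.C1[CH:4]=[CH:6]1>>CC(=O)[N:2]1[N:3](C)[N:9](C)[C@H:4]2C[C@@H:6]12`, an acetyl group sits on N2, a methyl group on N3 and a methyl group on N9, and each of the alkene carbons C4 and C6 bears one hydrogen and a bond to the same methylene carbon. As drawn, from left to right, this step is a 1,3-dipolar cycloaddition of an azimine to an alkene. The azimine `CC(=O)[N-:2]/[N+:3](C)=[N:9]/C` is an open chain of three nitrogens, N2, N3 and N9. Its end atom N2 carries the formal negative charge and is bonded to the carbonyl carbon of the acetyl group. The central atom N3 carries the formal positive charge, and N3-N9 is drawn as a double bond. The other end atom, N9, bears its methyl group and the double bond to N3. The alkene `C1[CH:4]=[CH:6]1` is cyclopropene, a ring of three carbons in which C4-C6 is the double bond and the methylene carbon closes the ring. The two ends of the chain bind to the two alkene carbons: two bonds form, N9-C4 and N2-C6. In the same step N9-N3 drops to a single bond and C4-C6 drops to a single bond. N3-N2 is drawn as a single bond on both sides of the arrow. The product `CC(=O)[N:2]1[N:3](C)[N:9](C)[C@H:4]2C[C@@H:6]12` is neutral and contains a new ring of five atoms, N2, N3, N9, C4 and C6, fused at C4-C6 to the three-membered ring of the alkene. In it N2 bears the acetyl group, N3 and N9 each bear a methyl group, and C4 and C6 each bear a hydrogen, a ring nitrogen and the methylene carbon, with both carbons drawn as stereocentres. Geometries from B3LYP-D3(BJ)/def2-SVP; on them electronic energies in the gas phase, barriers from the complex of the two partners. At B3LYP-D3(BJ)/def2-SVP the saddle point lies 1.9 kcal/mol below the separated molecules and above the complex to which they first bind, 6.6 kcal/mol below them: the barriers here count from that complex. One caution: in a basis of this size each partner borrows the other's basis functions once the two are close, which lowers the complex and the transition state by a few kcal/mol against the separated molecules (basis-set superposition). +2.0 kcal/mol: by so much this step's barrier moves from B3LYP-D3(BJ)/def2-SVP, 4.7 kcal/mol, to B3LYP-D3(BJ)/def2-TZVP, 6.7 kcal/mol. Its class, 186 steps computed alike, has a median of +2.9 kcal/mol for that change, with eight of ten from +2.0 kcal/mol to +3.9 kcal/mol: this step lies at the lower edge of that span. In eight of ten or more of these steps the class's median, added to the barrier at B3LYP-D3(BJ)/def2-SVP, gave the barrier at B3LYP-D3(BJ)/def2-TZVP to within 1.0 kcal/mol: on a next step of the class computed alike allow for that much. For this step the sum is 7.6 kcal/mol and the barrier at B3LYP-D3(BJ)/def2-TZVP 6.7 kcal/mol: 0.9 kcal/mol apart, within the allowance; without the median added the miss is 2.0 kcal/mol; this step is one of the 186 steps counted.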